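Read the drawing first: `c1ccc(Nc2nc(N[c:8]3ccc4c([cH:2]3)[nH]nc4)c([N+](=O)[O-])cn2)cc1NC(Nc1ccccc1)=O.[CH3:3]>>c12c([C@@H:2]([C:8](C=C1)Nc1c([N+]([O-])=O)cnc(n1)Nc1cc(NC(=O)Nc3ccccc3)ccc1)[CH3:3])[nH]nc2`. C8 carries a bridging nitrogen that ties the ring to the pyrimidine. C2 is its neighbour and bears one hydrogen. The other ring neighbour of C2 is a fusion carbon. That fusion carbon is bonded to the hydrogen-bearing nitrogen of the five-membered ring. The nitro group and the urea group sit on the pyrimidine side of the bridge, on neither reacting atom. C3 is the carbon of the methyl radical.

In kind, the step is an attack of a small carbon radical at a ring carbon of a six-membered aromatic ring.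

One bond forms, C2-C3. C2 keeps its hydrogen in the product. C8-C2 becomes a single bond, and the product as drawn has its unpaired electron on C8.

So how close do C2 and C3 stand at the saddle point, and how much has the ring bond changed there? The reactant ring has C8-C2 at 1.38 Å in the path's first minimum. The saddle point shows C2-C3 measuring 2.26 Å in the transition state and C8-C2 measuring 1.40 Å in the transition structure. The product side has a C2-C3 length of 1.54 Å at the path's end and C8-C2 measuring 1.51 Å in the path's last minimum.

Two questions remain for anyone weighing this step: what is the barrier, and how much energy does the step give out?

Energies and geometries are those of a neural network potential named OrbMol v2. For this step, energies are gas-phase electronic energy, measured from the separated molecules. The step carries a 4.9 kcal/mol barrier. Its balance is a reaction energy of -27.4 kcal/mol between the separate, relaxed molecules of both sides. A single starting conformer underlies the barrier. The potential was built to copy ωB97M-V in def2-TZVPD. To match DFT on similar steps, the energy of the separated reactants was raised by four tenths of a kcal/mol.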